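The forecaster could see the structures and the list of bonds that change, and it could see no number. The drawn reaction is `[NH2:2][CH:5]1[CH2:10][CH:6]1[CH3:8].O=[C:3]=[O:11]>>O=[C:3]([OH:11])[CH3:8].[H]/[N:2]=[CH:5]/[CH:6]=[CH2:10]`. In it, partner A is `[CH3:8][CH:6]1[CH2:10][CH:5]1[NH2:2]`, which bears N2, C5, C6, H2, C8 and C10, and partner B is `O=[C:3]=[O:11]`, which bears C3 and O11. Partner A is a three-membered ring of C5, C6 and C10, with N2 on C5 and the methyl carbon C8 on C6. Two bonds must form, C8-C3 and O11-H2, and three must break, C8-C6, C5-C10 and H2-N2. Meanwhile C6-C10 and C5-N2 each rise to a double bond, and C3-O11 drops to a single bond.

What could be reasoned from that alone? The forecaster reasoned that the methyl group moving from C6 to C3 would be the weak link. It expected a saturated carbon to offer no lone pair or pi system to a bridging geometry. It argued that C8 would pass through an arrangement partly bonded to both neighbours. Partner B was thought to be a sluggish electrophile. The forecaster concluded that the barrier should exceed what ordinary ring openings or proton transfers show. The forecaster pictured C8 roughly midway between C6 and C3. It expected both partial bonds to be long, with C8-C3 a little longer than C8-C6. The forecaster concluded that near-balanced energies and a symmetric-looking methyl bridge should make the transition state central.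

Each of these claims needs its own number, and the height of the climb comes up for testing ahead of the rest. The footing has to be named before any height means anything: what follows is electronic energy at ωB97M-V/def2-TZVP on geometries from B3LYP-D3(BJ)/def2-SVP in the gas phase wherever nothing else is named, with each barrier counted from the separated molecules. How high is the climb, then? With the saddle point and the minima on both sides kept as optimised at B3LYP-D3(BJ)/def2-SVP, the barrier in electronic energy above the separated molecules in the gas phase comes to 85.9 kcal/mol at B3LYP-D3(BJ)/def2-SVP, 97.3 kcal/mol at M06-2X/def2-TZVP and 96.7 kcal/mol at ωB97M-V/def2-TZVP. The blind forecast of 72.0 kcal/mol for the barrier in electronic energy above the separated molecules at ωB97M-V/def2-TZVP//B3LYP-D3(BJ)/def2-SVP in the gas phase was 24.7 kcal/mol too low.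

Does that height belong to a genuine saddle point? The structure in question has a single imaginary frequency of 572i cm-1, and along the path the bonds change in one stage. At the transition state the reacting atoms form a ring of eight atoms.

What separates the methyl carbon from each neighbour? On the side of carbon dioxide the optimised structures have C8-C3 measuring 1.52 Å at the product end of the path and C8-C3 measuring 2.27 Å at the transition state. The forecast of 2.15 Å for C8-C3 was 0.12 Å too short, which counts as a hit. On the side of C6 the calculation has C8-C6 measuring 1.51 Å at the reactant end of the path and C8-C6 measuring 2.24 Å at the transition state. The forecast of 2.10 Å for C8-C6 was 0.14 Å too short, which counts as a hit.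

Three distances remain to be asked about. The ring contributes C5-C10 measuring 1.52 Å at the reactant end of the path and C5-C10 measuring 2.29 Å at the transition state. The hydrogen H2 shows H2-N2 measuring 1.02 Å at the reactant end of the path and H2-N2 measuring 1.04 Å at the transition state, with O11-H2 measuring 1.74 Å.

Which atoms move in the imaginary mode? C8-C3 makes up 47% of the stretching of the several forming and breaking bonds in the imaginary mode, and C8-C6 makes up 42% of the stretching of the several forming and breaking bonds in the imaginary mode.

Distances leave the electrons unaccounted for, so the measures of charge and bonding need defining. The charges are IAO charges and the bond orders are of Wiberg's kind, in the IAO basis, at B3LYP-D3(BJ)/def2-SVP. Which way does charge go between the partners? Among the frontier orbitals, the gap from the HOMO of partner A to the LUMO of partner B at B3LYP-D3(BJ)/def2-SVP, 6.8 eV, is smaller than the gap from the HOMO of partner B to the LUMO of partner A at B3LYP-D3(BJ)/def2-SVP, 11.6 eV. Partner A has given up 0.17 e of charge at the transition state, and partner B has taken up 0.17 e of charge at the transition state. Within partner A, C8 carries a charge of -0.38 e on C8 at the reactant end of the path and a charge of -0.64 e on C8 at the transition state. N2 carries a charge of -0.54 e on N2 at the reactant end of the path and a charge of -0.34 e on N2 at the transition state.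

What about the bonds that only change their order? The optimised structure shows a bond order of 1.46 for C6-C10, a bond order of 1.56 for C5-N2 and a bond order of 1.71 for C3-O11.

The last question is how far each forming and breaking bond has come. C8-C3 stands at 25% of its change in bond order, and C8-C6 stands at 65% of its change in bond order. C5-C10 stands at 78% of its change in bond order. H2-N2 stands at 17% of its change in bond order, and O11-H2 stands at 12% of its change in bond order. On average the several forming and breaking bonds stand at 40% of their change in bond order. The blind forecast that the transition state would be central does not hold: the transition state is early.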